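Two molecules meet in `c1csc(/[CH:4]=[CH:5]/[CH:6]=[CH2:2])c1.C=CC(=O)[CH:1]=[CH2:9]>>C=CC(=O)[C@H:1]1[CH2:2][CH:6]=[CH:5][C@@H:4](c2cccs2)[CH2:9]1`. One carries a thiophene ring on C4, at one end of a chain of four carbons that runs through C5 and C6 to the methylene end C2. The other carries a carbonyl group on C1, and C1 is doubly bonded to the methylene end C9. That carbonyl group also bears a vinyl group, which is drawn alike on both sides of the arrow.

Which bonds must change? C2-C1 forms and C4-C9 forms, and these two new bonds close a ring of six carbons in the product. C6-C5 rises to a double bond, while C2-C6, C5-C4 and C1-C9 each drop to a single bond. In the product, C9 links the carbon that bears the thiophene ring to the carbon that bears the carbonyl group.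

As drawn, from left to right, this step is a Diels-Alder reaction.

Where do the structures come from? The saddle point and the minima on both sides were optimised at B3LYP-D3(BJ)/def2-SVP, and every other level here is a single point on those geometries. At the saddle point the reacting atoms form a ring of six atoms, and the shape is endo and s-cis: the non-reacting carbonyl group on C1 has its oxygen on the same side of its bond to C1 as the double bond C1-C9.

Two questions stay open. How high does this saddle point stand at each level, and how far does each number lie from the value at the geometry's own level?

The setting, unless another is named: electronic energy, B3LYP-D3(BJ)/def2-SVP, the gas phase, with a barrier measured from the separated molecules. The step has a barrier of 10.1 kcal/mol in electronic energy above the separated molecules at B3LYP-D3(BJ)/def2-SVP in the gas phase. The single points begin with a barrier of 10.1 kcal/mol in electronic energy above the separated molecules at B3LYP-D3(BJ)/6-31G(d)//B3LYP-D3(BJ)/def2-SVP in the gas phase. A different functional then enters, with a barrier of 12.0 kcal/mol in electronic energy above the separated molecules at M06-2X/6-31G(d)//B3LYP-D3(BJ)/def2-SVP in the gas phase. The series continues with a barrier of 13.7 kcal/mol in electronic energy above the separated molecules at ωB97X-D/def2-SVP//B3LYP-D3(BJ)/def2-SVP in the gas phase. It closes with a barrier of 17.2 kcal/mol in electronic energy above the separated molecules at ωB97X-D/def2-TZVP//B3LYP-D3(BJ)/def2-SVP in the gas phase.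

Now the other end of the path, in the same order of levels. The series opens with a reaction energy of -38.5 kcal/mol in electronic energy between the separate, relaxed molecules of the two sides at B3LYP-D3(BJ)/def2-SVP in the gas phase. Next comes a reaction energy of -38.5 kcal/mol in electronic energy between the separate, relaxed molecules of the two sides at B3LYP-D3(BJ)/6-31G(d)//B3LYP-D3(BJ)/def2-SVP in the gas phase. The third entry is a reaction energy of -45.6 kcal/mol in electronic energy between the separate, relaxed molecules of the two sides at M06-2X/6-31G(d)//B3LYP-D3(BJ)/def2-SVP in the gas phase. Then comes a reaction energy of -48.0 kcal/mol in electronic energy between the separate, relaxed molecules of the two sides at ωB97X-D/def2-SVP//B3LYP-D3(BJ)/def2-SVP in the gas phase. The series ends with a reaction energy of -41.5 kcal/mol in electronic energy between the separate, relaxed molecules of the two sides at ωB97X-D/def2-TZVP//B3LYP-D3(BJ)/def2-SVP in the gas phase.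

How far, then, does each single point lie from the geometry's own barrier? Taking the levels in the same order, from B3LYP-D3(BJ)/def2-SVP to B3LYP-D3(BJ)/6-31G(d)//B3LYP-D3(BJ)/def2-SVP the barrier, counted from the separated molecules, moves by 0.0 kcal/mol: the two values count as about the same; both barriers are in electronic energy in the gas phase. For the next level, from B3LYP-D3(BJ)/def2-SVP to M06-2X/6-31G(d)//B3LYP-D3(BJ)/def2-SVP the barrier, counted from the separated molecules, rises by 1.9 kcal/mol; both barriers are in electronic energy in the gas phase. Turning to the next pair, from B3LYP-D3(BJ)/def2-SVP to ωB97X-D/def2-SVP//B3LYP-D3(BJ)/def2-SVP the barrier, counted from the separated molecules, rises by 3.6 kcal/mol; both barriers are in electronic energy in the gas phase. And at the end of the series, from B3LYP-D3(BJ)/def2-SVP to ωB97X-D/def2-TZVP//B3LYP-D3(BJ)/def2-SVP the barrier, counted from the separated molecules, rises by 7.1 kcal/mol; both barriers are in electronic energy in the gas phase.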